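Question: which bonds change, in which order and over what barrier when the nitrile ylide `[CH2-][N+]#Cc1ccccc1` meets the alkyne `C#Cc1ccncc1`?

Answer: the reaction as drawn is `c1ccc([C:2]#[N+:5][CH2-:4])cc1.c1cc([C:8]#[CH:1])ccn1>>c1ccc([C:2]2=[N:5][CH2:4][CH:1]=[C:8]2c2ccncc2)cc1`. The step drawn here, read from left to right, is a 1,3-dipolar cycloaddition of a nitrile ylide to an alkyne.

At the reactant end of the path the bonding is that of the two structures as drawn. In the nitrile ylide, C2 carries the phenyl ring and a triple bond to N5; N5 bears a formal positive charge and is joined to C4, a methylene end with a formal negative charge. In the alkyne, C8 carries the pyridine ring, attached through the ring carbon opposite the ring nitrogen, and a triple bond to C1, the terminal carbon with its single hydrogen.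

Two bonds form. C2-C8 forms between the carbon with the phenyl ring and the carbon with the pyridine ring. C4-C1 forms between the methylene end and the terminal carbon of the alkyne. The drawn product has a five-membered ring holding one nitrogen and four carbons, and it has no formal charges. C8-C1 stands in it as a double bond, with C1 keeping its hydrogen, C2-N5 has dropped from a triple to a double bond, and C4 is a ring methylene between N5 and C1.

An answer has to place the transition state on the path, give its height and settle how the two new bonds share out their change. Unless something else is named, an energy here is an electronic energy at B3LYP-D3(BJ)/def2-SVP in the gas phase, and a barrier is counted from the complex of the two partners. Bond orders are Wiberg bond orders in the IAO basis and charges are IAO charges.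

The atoms to watch are C2 with C8 and C4 with C1: 3% into the stretch of the path in which the bonds change, the electronic energy at B3LYP-D3(BJ)/def2-SVP in the gas phase stands at 7.7 kcal/mol above the complex of the two partners; C2-C8 is 2.79 Å long (bond order 0.04), C4-C1 is 2.76 Å long (0.08).

Where does the transition state lie? The transition state comes at 25% of the stretch of the path in which the bonds change.

How high does it stand? The calculation gives a 10.3 kcal/mol barrier in electronic energy above the complex of the two partners at B3LYP-D3(BJ)/def2-SVP in the gas phase, and beside it a 13.2 kcal/mol barrier in electronic energy above the complex of the two partners at ωB97M-V/def2-TZVP//B3LYP-D3(BJ)/def2-SVP in the gas phase.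

How far have the two forming bonds come at that point? The two forming bonds have made 17% of their change in bond order at the transition state, on average: by that measure (under 40% early, over 60% late) it is early; where it lies on the way, in per cent of the stretch, is another measure.

Do the two new bonds change together or one after the other? Along the path C4-C1 changes before C2-C8: C4-C1 is half changed at 42% of the stretch of the path in which the bonds change, and C2-C8 is half changed at 65% of that stretch. The path has a single stage.

The same atom pairs once more: 99% into the stretch of the path in which the bonds change, the electronic energy at B3LYP-D3(BJ)/def2-SVP in the gas phase stands at 63.3 kcal/mol below the complex of the two partners; C2-C8 is 1.64 Å long (bond order 0.95), C4-C1 is 1.52 Å long (1.01).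

At 99% of that stretch the path is not yet at its end: the energy there lies 19.6 kcal/mol above the minimum at the product end of the path. The step has a reaction energy of -82.9 kcal/mol in electronic energy between the minima at the two ends of the path at B3LYP-D3(BJ)/def2-SVP in the gas phase.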